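`CC(C)O[C:7]1=[CH:8][CH2:9][S:4][CH:5]=[CH:2]1>>CC(C)O/[C:7]([CH:8]=[CH2:9])=[CH:2]/[CH:5]=[S:4]`

`[CH:7]1=[CH:8][CH2:9][S:4][CH:5]=[CH:2]1>>[CH:7](/[CH:8]=[CH2:9])=[CH:2]/[CH:5]=[S:4]`

The two reactions shown share their class: either one, taken from left to right as drawn, is a six-electron ring opening of a 2H-thiopyran, in which the bond from sulfur to the saturated ring carbon breaks, to an open-chain thiocarbonyl compound with a cis middle double bond.

One change between the two: the isopropoxy member carries an isopropoxy group on C7, bonded through its oxygen, where the hydrogen member carries a hydrogen atom. Left-hand side of each: a six-membered ring with one sulfur and one saturated carbon. By labels, the ring runs C7, C8, C9, S4, C5, C2 and back to C7. Right-hand side of each: an open chain with a methylene end at C9 and a thiocarbonyl end at S4. The bond changes are the same for both members. S4-C9 breaks. No bond joins a new pair of atoms. C9-C8, S4-C5 and C7-C2 each rise to a double bond, and C8-C7 and C2-C5 each drop to a single bond. Now the place of the group, on both sides of both drawings: it sits directly on C7, one of the atoms whose bonds change. C7 is no end of S4-C9, though: C8 stands between C7 and C9, and C2 and C5 stand between C7 and S4. The group's oxygen and the carbons beyond it are further off, with none of their bonds changing.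

For both members the reaction energy is taken between the reactant and the product, each at its lowest located minimum, right-hand side less left-hand side; what is compared throughout is the electronic reaction energy at B3LYP-D3(BJ)/def2-SVP; the four numbers rest on the structures optimised in the gas phase; lower means more negative or less positive, and a lower member is named only where the two differ by more than 1.0 kcal/mol.

In the gas phase, 9.0 kcal/mol is computed as the reaction energy of the isopropoxy member, 12.9 kcal/mol as that of the hydrogen member; the isopropoxy member's reaction energy is the lower of the two, by 3.9 kcal/mol.

Taken in a conductor-like polarizable continuum model of toluene, the reaction energy is 7.7 kcal/mol in the isopropoxy member's case and 12.2 kcal/mol in the hydrogen member's: the isopropoxy member is lower in reaction energy by 4.5 kcal/mol.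

The hydrogen member's reaction energy less the isopropoxy member's equals the energy of an exchange on paper, in which the hydrogen member's reaction runs forwards and the isopropoxy member's backwards.

Between the gas phase and the conductor-like model of toluene the shifts in reaction energy are -1.3 kcal/mol for the isopropoxy member, -0.7 kcal/mol for the hydrogen member; the difference reads +3.9 kcal/mol in the gas phase and +4.5 kcal/mol in the conductor-like model of toluene and so changes by 0.6 kcal/mol.

Within the class (222 counted pairs from 205 reactions), a reaction energy shifts by 0.7 kcal/mol in the median, a difference by 0.3 kcal/mol (sizes only); eight in ten differences change by 0.6 kcal/mol at most; ranking is possible in the gas phase for 181 pairs: in the conductor-like model of toluene the ranking comes out the same in 177, opposite in none, too close to call in 4; this pair was itself counted.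

In the case of one more pair from this class, the difference in the gas phase serves as the estimate in the conductor-like model of toluene, to within 0.6 kcal/mol eight times out of ten; in 177 of the 181 ranked pairs the lower member stays the same; one reaction energy alone shifts by 0.7 kcal/mol in the median, at least double the 0.3 kcal/mol of a difference; the counts compare one setting with the other and give no verdict on the continuum model.

In this pair the difference changes by 0.6 kcal/mol, within the rule's 0.6 kcal/mol; the isopropoxy member stays the lower member, in the gas phase and in the conductor-like model of toluene.

How often such an estimate holds was counted on some computed cases of the class; for further cases it may hold less often.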